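Start with what sits on the reacting atoms as drawn. The nitrile oxide `Br[C:5]#[N+:8][O-:1]` carries a bromine on its carbon C5, with N8 in the middle and the oxygen O1 bonded to N8. Its partner `CO[C:2]1=[CH:7]CCCC1` is a six-membered carbon ring with one double bond, C2-C7. C2 bears the methoxy group and no hydrogen, so a new bond there gives a carbon with four non-hydrogen neighbours. C7 bears one hydrogen and a ring methylene.

The atoms C5 and O1 of the dipole can meet C2 and C7 of the double bond in two ways. On the methoxy-bearing carbon at carbon path, C5-C2 forms and O1-C7 forms: `Br[C:5]#[N+:8][O-:1].CO[C:2]1=[CH:7]CCCC1>>CO[C@:2]12CCCC[C@H:7]1[O:1][N:8]=[C:5]2Br`. On the methoxy-bearing carbon at oxygen path, C5-C7 forms and O1-C2 forms: `Br[C:5]#[N+:8][O-:1].CO[C:2]1=[CH:7]CCCC1>>CO[C@:2]12CCCC[C@H:7]1[C:5](Br)=[N:8][O:1]2`. The products are `CO[C@:2]12CCCC[C@H:7]1[O:1][N:8]=[C:5]2Br` and `CO[C@:2]12CCCC[C@H:7]1[C:5](Br)=[N:8][O:1]2`, and in each of them C2-C7 drops to a single bond, C5-N8 drops from a triple to a double bond and the bromine stays on C5. At either transition state the reacting atoms C5, N8, O1, C2 and C7 form a ring of five atoms.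

From the structures alone, a forecaster picked between the two. The forecaster reasoned that the filled orbital of the alkene would donate into the empty orbital of the dipole. It judged that the filled orbital should have its large lobe on C7, away from the methoxy group. It reasoned that the empty orbital should have its large lobe on C5. Matching large lobes would pair C7 with C5 and O1 with C2. The forecaster argued that the slim oxygen O1 should be the atom to approach the substituted C2, and that C5 with its bromine would be a poor partner there. The forecaster thought that partial positive charge should gather on C2 beside the methoxy oxygen, and that such a carbon would pair best with O1. The forecaster expected that the path bringing O1 to C2 would have the clearly lower barrier.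

Energies are given in electronic energy at ωB97M-V/def2-TZVP//B3LYP-D3(BJ)/def2-SVP in the gas phase, unless something else is named, and a barrier is counted from the separated molecules. The blind forecast that the methoxy-bearing carbon at oxygen path would have the lower barrier does not hold: the barrier in electronic energy above the separated molecules at ωB97M-V/def2-TZVP//B3LYP-D3(BJ)/def2-SVP in the gas phase on the methoxy-bearing carbon at carbon path, 16.4 kcal/mol, and that on the methoxy-bearing carbon at oxygen path, 17.0 kcal/mol, are about the same.

Next come the two saddle points themselves, and how far the new bonds have come in each. By bond order is meant the Wiberg bond order in the IAO basis, at B3LYP-D3(BJ)/def2-SVP. The pair to watch on the methoxy-bearing carbon at carbon path is C5-C2 and O1-C7. The optimised structure has 2.28 Å for C5-C2 and 2.41 Å for O1-C7 at the transition state of the methoxy-bearing carbon at carbon path. On the rival path the pair is C5-C7 and O1-C2, and the optimised structure has 2.27 Å for C5-C7 and 2.81 Å for O1-C2 at the transition state of the methoxy-bearing carbon at oxygen path.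

Now the two barriers on their common zero. The barrier in electronic energy above the separated molecules at ωB97M-V/def2-TZVP//B3LYP-D3(BJ)/def2-SVP in the gas phase of the methoxy-bearing carbon at oxygen path and that of the methoxy-bearing carbon at carbon path lie 0.6 kcal/mol apart, which counts as about the same. The methoxy-bearing carbon at carbon path and the methoxy-bearing carbon at oxygen path lie too close to name a winner.

What separates the two saddle points, then? On their place along the path, the transition state is early in both paths. The mean share of their change in bond order that the two forming bonds have made at the transition state of the methoxy-bearing carbon at carbon path, 24%, is larger than that at the transition state of the methoxy-bearing carbon at oxygen path, 18%. On how evenly each pair of bonds is being made, the synchronicity at the transition state of the methoxy-bearing carbon at carbon path, 0.91, is larger than that at the transition state of the methoxy-bearing carbon at oxygen path, 0.62.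

The two products differ in which atom of the dipole sits on C2. For the overall step, the reaction energy in electronic energy between the separate, relaxed molecules of the two sides at ωB97M-V/def2-TZVP//B3LYP-D3(BJ)/def2-SVP in the gas phase on the methoxy-bearing carbon at carbon path, -54.3 kcal/mol, is higher than that on the methoxy-bearing carbon at oxygen path, -61.9 kcal/mol. As a second look at the two barriers, the barrier in electronic energy above the separated molecules at B3LYP-D3(BJ)/def2-SVP in the gas phase on the methoxy-bearing carbon at carbon path, 10.6 kcal/mol, and that on the methoxy-bearing carbon at oxygen path, 10.8 kcal/mol, are about the same.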